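In `Nc1nc(C#CC2(CCCCC2)O)nc2n(cnc21)C[C:5]#[CH:6].c1c(ccc(F)c1)C[N:2]=[N+:1]=[N-:3]>>C1C(CCCC1)(C#Cc1nc(N)c2ncn(c2n1)C[c:5]1[n:3][n:1][n:2](Cc2ccc(F)cc2)[cH:6]1)O`, a methylene group joins the alkyne carbon C5 to a ring nitrogen of the purine, and the other alkyne carbon, C6, carries one hydrogen. On the azide side, N2 bears the benzylic methylene group of the para-fluorobenzyl unit, N1 is the central nitrogen and N3 is the terminal one. The second alkyne of the substrate, the one bearing the hydroxycyclohexyl group, holds none of the reacting atoms. The reaction is a cycloaddition of an azide to a terminal alkyne that gives the 1,4-triazole. Two new bonds form, C6-N2 and C5-N3.

The forecaster was shown the drawings, the bonds that change, the method and what was asked, and no number. The forecaster reasoned that the methylene groups insulate both reacting units from direct conjugation. It expected electronic effects on either partner to be small. The barrier should then stay close to that of a simple alkyl azide and alkyl alkyne. The forecaster argued that bending the azide and the alkyne should dominate it. It reasoned that dispersion contact between the fluorobenzyl ring and the flat purine could lower the barrier in the gas phase. The forecaster expected C6-N2 to be the shorter forming bond at the saddle point and C5-N3 the longer. The forecaster reasoned that the terminal carbon C6 could be approached more closely. It argued that the methylene group on C5 could stabilise developing positive character at that carbon. Behind geometries and energies stands a neural network potential named OrbMol v2. The potential imitates ωB97M-V with def2-TZVPD. A small network trained on similar steps at the potential's target DFT level corrected both geometries and energies.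

The optimised saddle point has 2.06 Å for C6-N2 and 2.16 Å for C5-N3 at the transition state. The forecast of 2.12 Å for C6-N2 was 0.06 Å too long. The guess of 2.24 Å for C5-N3 ended up 0.08 Å too long. For scale, the closed ring has C6-N2 of length 1.35 Å at the end of the path and a C5-N3 distance of 1.36 Å at the path's product end.

How much bonding do these distances carry? Wiberg bond orders and charges were computed with GFN2-xTB. The forming bonds appear as C6-N2 with a bond order of 0.31 in the transition state and C5-N3 with a bond order of 0.28. Within the alkyne and the azide, the saddle point shows C6-C5 with a bond order of 2.56, N2-N1 with a bond order of 1.44 and N1-N3 with a bond order of 2.12.

How high is the climb to this structure? Counting starts at the separate molecules, in gas-phase electronic energy. This step has a barrier of 15.6 kcal/mol. The blind forecast of 17.0 kcal/mol for the barrier proved 1.4 kcal/mol too high. The two sides of the equation are separated by a -80.6 kcal/mol reaction energy, between the separated, relaxed molecules of both sides. The barrier comes from one starting conformer.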